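`C/[N:8]=[N+:7](\C)[N-:4]C(=O)C(F)(F)F.Cl[C:9]#[CH:5]>>C[N:8]1[N:7](C)[N:4](C(=O)C(F)(F)F)[CH:5]=[C:9]1Cl`

`CCC[N-:4]/[N+:7](C)=[N:8]/C.Cl[C:9]#[CH:5]>>CCC[N:4]1[N:7](C)[N:8](C)[C:9](Cl)=[CH:5]1`

The two reactions drawn here belong to one class: read from left to right, each is a 1,3-dipolar cycloaddition of an azimine to an alkyne.

Same in both members: the alkyne partner, chloroacetylene, with chlorine on C9 and hydrogen on C5, and the azimine's chain of three nitrogens. N7 is the central atom, with a methyl group and the formal positive charge. N8 is one end, with a methyl group and a double bond to N7. N4 is the other end and has the formal negative charge.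

Two bonds form, N8-C9 and N4-C5. No bond breaks as drawn. N8-N7 drops to a single bond. C9-C5, a triple bond in the alkyne, is a double bond in the product.

The one changed group sits directly on N4, an atom that takes a new bond. In the trifluoroacetyl member, N4 is attached to the carbonyl carbon of a trifluoroacetyl group. In the propyl member, N4 is attached to the end carbon of an unbranched propyl chain.

Each product is a neutral five-membered ring of N4, N7, N8, C9 and C5. It has methyl groups on N7 and N8, chlorine on C9, hydrogen on C5, and the member's own group on N4.

Every barrier below is an electronic energy in the gas phase; either member's barrier starts from the separated molecules; at 1.0 kcal/mol or less a gap counts as too close to call; both levels use one set of geometries, optimised at B3LYP-D3(BJ)/def2-SVP.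

At M06-2X/def2-TZVP the barrier is 14.2 kcal/mol for the trifluoroacetyl member and 17.3 kcal/mol for the propyl member; between the two lies a gap of 3.1 kcal/mol, the trifluoroacetyl member being the lower.

At ωB97M-V/def2-TZVP one finds a barrier of 12.5 kcal/mol for the trifluoroacetyl member and of 16.7 kcal/mol for the propyl member: the trifluoroacetyl member has the lower barrier, by 4.2 kcal/mol.

The trifluoroacetyl member's barrier moves by -1.7 kcal/mol from M06-2X/def2-TZVP to ωB97M-V/def2-TZVP, the propyl member's by -0.6 kcal/mol: the gap (the propyl member's barrier less the trifluoroacetyl member's) goes from +3.1 kcal/mol to +4.2 kcal/mol and so moves by 1.1 kcal/mol.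

With 570 pairs of 377 reactions of this class counted, 1.0 kcal/mol is the median size of a barrier's move and 0.4 kcal/mol that of a gap's; eight of ten gaps move by 0.8 kcal/mol or less; of the 402 pairs whose gap is called at M06-2X/def2-TZVP, the order at ωB97M-V/def2-TZVP is the same in 358, the reverse in none and too close to call in 44; this pair is among those counted.

Where a further pair of the class comes in, the gap at ωB97M-V/def2-TZVP is estimated as the gap at M06-2X/def2-TZVP, plus or minus 0.8 kcal/mol in eight cases of ten; the barriers themselves move at least twice as far: 1.0 kcal/mol in the median against 0.4 kcal/mol; how true either level is lies outside these numbers.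

With 1.1 kcal/mol, the move of this pair's gap lies beyond the allowance of 0.8 kcal/mol; the trifluoroacetyl member has the lower barrier at M06-2X/def2-TZVP and at ωB97M-V/def2-TZVP alike: the order holds.

How often such an estimate holds was counted on some computed cases of the class; for further cases it may hold less often.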